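Which bonds have to be made and broken in `CC[C:4]#[N+:2][CH2-:7].C/[N:3]=[CH:9]/CC(F)(F)F>>CC[C:4]1=[N:2][CH2:7][N:3](C)[C@@H:9]1CC(F)(F)F`?

The step drawn here, read from left to right, is a 1,3-dipolar cycloaddition of a nitrile ylide to an imine.

Two bonds form, C4-C9 and C7-N3, and the drawing shows no bond that breaks. C9-N3 drops to a single bond.

What is each molecule? The ylide `[CH2-:7][N+:2]#[C:4]CC` is a chain of three heavy atoms, C4, N2 and C7, with a triple bond from C4 to N2. N2 carries the formal positive charge, and the methylene end C7 carries the formal negative charge. The imine `C/[N:3]=[CH:9]/CC(F)(F)F` has its double bond between C9 and N3.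

What sits at the reacting atoms? C4 bears an ethyl group, and C7 bears two hydrogens. N3 bears a methyl group. C9 bears one hydrogen and a methylene group that carries a trifluoromethyl group.

What is new in the product `CC[C:4]1=[N:2][CH2:7][N:3](C)[C@@H:9]1CC(F)(F)F`? It is a neutral five-membered ring, closed by the new bonds, in which the triple bond of the ylide stands as a double bond at C4. N3 now has three single bonds, and C9 is a stereocentre, drawn with one configuration.

In this class two molecules meet at the saddle point; its barriers here are measured from the separated molecules, at B3LYP-D3(BJ)/def2-SVP, gas phase, on that level's own geometries and harmonic frequencies.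

To the electronic barrier is added the change in zero-point energy, the energy that a molecule's vibrations keep even at absolute zero.

A correction of +1.3 kcal/mol leads from this step's barrier of 2.5 kcal/mol in electronic energy to 3.8 kcal/mol with zero-point energy.

30 steps counted for the class: a median correction of +1.7 kcal/mol, four in five between +1.3 kcal/mol and +2.0 kcal/mol; this step's correction lies at the lower end of that range.

With only the electronic barrier of a further step in hand: add 1.7 kcal/mol, keep 0.4 kcal/mol as margin; at least four of five counted steps lay inside.

2.5 kcal/mol plus 1.7 kcal/mol makes 4.2 kcal/mol; computed: 3.8 kcal/mol; the gap, 0.4 kcal/mol, lies inside the margin.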